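A methyl group hopping one atom over: that is what the forecaster thought on seeing the structures. I write them down before I follow it. The reactant is `[H]/N=C(C)/N=N/N`, with labels `[H]/N=[C:8](/[N:1]=N/N)[CH3:6]`. The product is `[H]/N=[C-:8]/[N:1]([CH3:6])N=[NH2+]`. The methyl carbon C6 sits on C8. The neighbour of C8 is N1. C6-C8 breaks. C6-N1 forms. The double bond from N1 to the next nitrogen drops to a single bond, the terminal N-N bond rises to a double bond, and the product is drawn with a minus on C8 and a plus on the terminal nitrogen.

Now the reasoning I am retelling. The forecaster pictured the methyl carbon bridging C8 and N1 on its way across. It reasoned that C8 would be left as a carbanion with only the imine nitrogen to steady it. It reasoned that separated charges without any solvent should put the product well above the reactant. The barrier should therefore be very high, the forecaster argued. It reasoned that the saddle point should look like the product, because the product was expected to lie so high. The breaking bond should then already be stretched, and the methyl carbon should sit closer to nitrogen than to carbon. That is the whole forecast. I commit to it and move to the calculation.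

Geometry comes before energy. I start with the new bond. The optimised saddle point has C6-N1 at 1.96 Å at the transition state. The forecast of 1.90 Å for C6-N1 came out 0.06 Å too short, which counts as a hit. For scale, the finished bond is C6-N1 at 1.46 Å at the product end of the path.

Next, the old bond. It begins as C6-C8 at 1.51 Å at the reactant end of the path. At the top of the path I find C6-C8 at 2.25 Å at the transition state. On that distance, the forecast of 2.05 Å for C6-C8 came out 0.20 Å too short.

How far has each bond come? I need a definition here: by bond order is meant the Wiberg bond order in the IAO basis, by charge the IAO charge, at B3LYP-D3(BJ)/def2-SVP. In those terms, C6-N1 stands at 42% of its change in bond order at the transition state, and C6-C8 stands at 75% of its change in bond order. The sequence is plain: along the path C6-N1 lags behind C6-C8. I also take the mean: on average the two forming and breaking bonds stand at 58% of their change in bond order at the transition state. Where the saddle point sits along the path: the blind forecast that the transition state would be late does not hold: the transition state is central.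

One check on the mode itself. The structure carries a single imaginary frequency of 569i cm-1. Within that motion, C6-N1 makes up 89% of the stretching of the two forming and breaking bonds in the imaginary mode.

Now the energies. The convention: unless something else is named, an energy here is an electronic energy at ωB97M-V/def2-TZVP on geometries from B3LYP-D3(BJ)/def2-SVP in the gas phase, and a barrier is counted from the minimum at the reactant end of the path. I look at the far end of the path and get a 63.4 kcal/mol reaction energy in electronic energy between the minima at the two ends of the path at ωB97M-V/def2-TZVP//B3LYP-D3(BJ)/def2-SVP in the gas phase. How high is the top? One functional puts it at a 96.6 kcal/mol barrier in electronic energy above the minimum at the reactant end of the path at M06-2X/def2-TZVP//B3LYP-D3(BJ)/def2-SVP in the gas phase. The reference value is a 98.3 kcal/mol barrier in electronic energy above the minimum at the reactant end of the path at ωB97M-V/def2-TZVP//B3LYP-D3(BJ)/def2-SVP in the gas phase. For the height, the blind forecast of 62.0 kcal/mol for the barrier in electronic energy above the minimum at the reactant end of the path at ωB97M-V/def2-TZVP//B3LYP-D3(BJ)/def2-SVP in the gas phase came out 36.3 kcal/mol too low.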